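`[CuH:1]<-1(<-[CH:5](=[CH2:3]1)CNC(C(Cl)Cl)=O)<-[C:4]1N(c2c(C)cc(C)cc2C)CCN1c1c(C)cc(C)cc1C`

The allyl dichloroacetamide you asked about sits on copper Cu1, held side-on through its alkene carbons C3 and C5. Here is the whole step, from the carbene copper hydride complex of that amide to its copper alkyl: `[CuH:1]<-1(<-[CH:5](=[CH2:3]1)CNC(C(Cl)Cl)=O)<-[C:4]1N(c2c(C)cc(C)cc2C)CCN1c1c(C)cc(C)cc1C>>[Cu:1]([C@@H:5](CNC(=O)C(Cl)Cl)[CH3:3])<-[C:4]1N(c2c(C)cc(C)cc2C)CCN1c1c(C)cc(C)cc1C`. The drawing shows an insertion of an alkene into a copper-hydrogen bond that leaves copper on the inner carbon. C3 is the end carbon of the alkene, and C5 is the inner carbon, which bears the methylene group leading to the amide nitrogen. Cu1 also carries hydrogen H1. The ligands of Cu1 at the start include a dimesityl imidazolidinylidene carbene. C4 is the carbene carbon, set between the ring nitrogens. As the drawing has it, C3-H1 forms while Cu1-H1 and Cu1-C3 break. At the end, C3 is a methyl carbon and C5 is the carbon attached to Cu1.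

Behind both energies and geometries stands a neural network potential named OrbMol v2; OrbMol v2 was fitted to ωB97M-V/def2-TZVPD, and a small network trained at that level on like steps corrected geometries and energies alike. Now, what does the drawing leave open? Does the alkene add the other way round? The direction of addition was set by the drawing and not found by the calculation, and the direction with Cu1 on C3 is not told here. Did the amide or the dichloromethyl group get a turn? No other reactive group of the molecule was tried. Which spin state applies? All three points were computed with paired spins, as a singlet.

Let us follow the shape, beginning with the hydrogen on the metal. At the start Cu1-H1 is 1.56 Å, at the transition state 1.60 Å. When does H1 arrive on C3? C3-H1 is 1.61 Å at the saddle and 1.09 Å at the end. What happens to the hold of copper on C3? Cu1-C3 goes from 2.02 Å through 2.01 Å at the transition state to 2.93 Å. What becomes of the alkene bond? C5-C3 passes from 1.39 Å at the start to 1.45 Å at the saddle and to 1.53 Å at the end. Where does copper finish? Cu1-C5 is 1.95 Å at the end. Does the carbene stay on the metal? Cu1-C4 is 1.90 Å at the saddle and 1.93 Å at the end.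

What do the energies say? The scale is gas-phase electronic energy, from the first minimum. This step carries an activation barrier of 13.2 kcal/mol. The barrier comes from one starting conformer. The end lies 19.4 kcal/mol below the start. The same profile gives 32.6 kcal/mol for the reverse step. Finally, does the vibration of the travelling hydrogen enter these figures? Zero-point energy is not part of the electronic energies, and a hydrogen moves in this step.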